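Look at the reaction as drawn, and start with the groups on its reacting atoms: `COC(=O)[C:6]1=[C:9](c2ccco2)[C@@H:5]2O[C@H:4]1[CH:1]=[CH:2]2>>COC(=O)[C:6]#[C:9]c1ccco1.o1[cH:5][cH:2][cH:1][cH:4]1`. The step drawn here, read from left to right, is a retro-Diels-Alder loss of an alkyne from a 7-oxanorbornadiene to a furan. What sits on C6 and C9, the two carbons of the double bond that carries the substituents? C6 bears the ester group, a methyl ester joined through its carbonyl carbon. C9 bears a furan ring, joined through the ring carbon next to that ring's oxygen. And the neighbours? C4 and C5 are the two bridgehead carbons: each bears one hydrogen and the bridging oxygen, with C4 bonded to C6 and C5 bonded to C9. C1 and C2 each bear one hydrogen and share the second double bond of the bicycle, with C1 bonded to C4 and C2 bonded to C5. You can trace the carbon skeleton as a six-membered ring, running through C4, C6, C9, C5, C2 and C1, spanned by the oxygen between C4 and C5.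

Which bonds change? Two bonds break, C4-C6 and C5-C9, and none forms. The bicycle comes apart into two molecules. In the alkyne product, C6-C9 rises to a triple bond, with the ester group on C6 and the furan ring on C9. In the other product, the oxygen stays bonded to C4 and C5 in a five-membered ring. There C5-C2 rises to a double bond, C2-C1 drops to a single bond, and C1-C4 rises to a double bond. Each of the four ring carbons of this new furan bears one hydrogen.

The geometries come from B3LYP-D3(BJ)/def2-SVP; the barriers, electronic energies in the gas phase, count from the reactant at its lowest located minimum. 36.3 kcal/mol at B3LYP/def2-SVP, 37.0 kcal/mol at B3LYP-D3(BJ)/def2-SVP: this step's barrier moves by +0.7 kcal/mol between the two. That move has a median of 0.0 kcal/mol in its class (193 steps computed alike) and runs from -0.5 kcal/mol to +0.7 kcal/mol in eight of ten: this step lies at the upper edge of that span. Between B3LYP/def2-SVP and B3LYP-D3(BJ)/def2-SVP the class's median move is small, 0.0 kcal/mol: on a next step of this class computed alike it is the allowance that counts: 0.7 kcal/mol around the barrier at B3LYP/def2-SVP with the median added, as in eight of ten or more of these steps. On this step itself 36.3 kcal/mol with the median added gives 36.3 kcal/mol, 0.7 kcal/mol from the 37.0 kcal/mol at B3LYP-D3(BJ)/def2-SVP: within that allowance; without the median added the miss is 0.7 kcal/mol; this step is itself among the 193 steps counted.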